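Two bonds have to be made in `CC(C)/[CH:1]=[S+:9]/[O-:4].C[C:3](C)=[CH:6]C(F)(F)F>>CC(C)[C@H:1]1[S:9][O:4][C:3](C)(C)[C@@H:6]1C(F)(F)F`, C1-C6 and O4-C3. No bond breaks as drawn. C1-S9 drops to a single bond, and C6-C3 drops to a single bond. C1 carries the isopropyl group, C3 carries two methyl groups and C6 carries the trifluoromethyl group. The new ring runs through C1, S9, O4, C3 and C6.

As drawn, from left to right, this step is a 1,3-dipolar cycloaddition of a sulfine (a thiocarbonyl oxide) to an alkene.

Where do the structures come from? The saddle point and the minima on both sides were optimised at B3LYP-D3(BJ)/def2-SVP in gas phase. At that saddle point the reacting atoms form a ring of five atoms, and the transition state is exo. Every other level named below is a single point on these structures. That leaves three questions open. How high is the barrier at each level, what does each level give for the reaction energy, and how far does each barrier stand from the one at the geometry's own level?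

The level is B3LYP-D3(BJ)/def2-SVP in the gas phase and the energies are given in electronic energy, unless something else is named; a barrier is counted from the separated molecules.

Start with the barrier at the level that found the structures. Reaching the saddle point from the two reactants means crossing a barrier of 3.7 kcal/mol in electronic energy above the separated molecules at B3LYP-D3(BJ)/def2-SVP in the gas phase.

What do the other levels give for this saddle point? A level from the same family as the geometry's own comes next, with another basis set, and the calculation finds a barrier of 16.2 kcal/mol in electronic energy above the separated molecules at B3LYP/6-31G(d)//B3LYP-D3(BJ)/def2-SVP in the gas phase. A different family follows, which gives a barrier of 14.5 kcal/mol in electronic energy above the separated molecules at PBE0-D3(BJ)/def2-TZVP//B3LYP-D3(BJ)/def2-SVP in the gas phase. The last two levels share a basis set. The first of them yields a barrier of 9.9 kcal/mol in electronic energy above the separated molecules at M06-2X/6-311+G(d,p)//B3LYP-D3(BJ)/def2-SVP in the gas phase. The second returns a barrier of 13.3 kcal/mol in electronic energy above the separated molecules at ωB97X-D/6-311+G(d,p)//B3LYP-D3(BJ)/def2-SVP in the gas phase.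

Now the other end of the step, the product against the two reactants. The geometry's own level has a reaction energy in electronic energy between the separate, relaxed molecules of the two sides at B3LYP-D3(BJ)/def2-SVP in the gas phase that comes to -48.3 kcal/mol. In the same order of levels, the next entry is a reaction energy in electronic energy between the separate, relaxed molecules of the two sides at B3LYP/6-31G(d)//B3LYP-D3(BJ)/def2-SVP in the gas phase that comes to -34.7 kcal/mol. Then comes a reaction energy in electronic energy between the separate, relaxed molecules of the two sides at PBE0-D3(BJ)/def2-TZVP//B3LYP-D3(BJ)/def2-SVP in the gas phase that comes to -36.0 kcal/mol. The pair with the shared basis set has a reaction energy in electronic energy between the separate, relaxed molecules of the two sides at M06-2X/6-311+G(d,p)//B3LYP-D3(BJ)/def2-SVP in the gas phase that comes to -50.3 kcal/mol. Its second member has a reaction energy in electronic energy between the separate, relaxed molecules of the two sides at ωB97X-D/6-311+G(d,p)//B3LYP-D3(BJ)/def2-SVP in the gas phase that comes to -44.8 kcal/mol.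

How far, then, does each barrier stand from the one at the geometry's own level? Begin again with the level of the same family: set against B3LYP-D3(BJ)/def2-SVP, B3LYP/6-31G(d)//B3LYP-D3(BJ)/def2-SVP raises the barrier, counted from the separated molecules, by 12.5 kcal/mol, both in electronic energy in the gas phase. For the different family, set against B3LYP-D3(BJ)/def2-SVP, PBE0-D3(BJ)/def2-TZVP//B3LYP-D3(BJ)/def2-SVP raises the barrier, counted from the separated molecules, by 10.8 kcal/mol, both in electronic energy in the gas phase. For the first of the two levels that share a basis set, set against B3LYP-D3(BJ)/def2-SVP, M06-2X/6-311+G(d,p)//B3LYP-D3(BJ)/def2-SVP raises the barrier, counted from the separated molecules, by 6.1 kcal/mol, both in electronic energy in the gas phase. For the remaining level, set against B3LYP-D3(BJ)/def2-SVP, ωB97X-D/6-311+G(d,p)//B3LYP-D3(BJ)/def2-SVP raises the barrier, counted from the separated molecules, by 9.6 kcal/mol, both in electronic energy in the gas phase. Outside that comparison, ωB97M-V/def2-TZVP, which benchmarks usually find more accurate, gives this step a barrier of 16.1 kcal/mol and a reaction energy of -38.9 kcal/mol on the same geometries.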